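Note to self on this step. The forecaster could see the two structures, the bonds that change, the level, the medium and what was asked. It could see none of the calculation's numbers. The reaction as drawn: `Cl[C:5](=[CH2:9])[CH:4]=[O:6].CO[C:7](C)=[CH2:2]>>CO[C@@:7]1(C)[O:6][CH:4]=[C:5](Cl)[CH2:9][CH2:2]1`. As drawn, from left to right, this step is a hetero-Diels-Alder reaction of a heterodiene with an alkene. Partner A is `[CH2:9]=[C:5](Cl)[CH:4]=[O:6]`, which bears C4, C5, O6 and C9, and partner B is `[CH2:2]=[C:7](C)OC`, which bears C2 and C7.

Reading the drawing comes next. Two bonds form, C9-C2 and O6-C7. The product ring holds six atoms: O6, C4, C5, C9, C2 and C7. On the way there, C4-O6 drops to a single bond and C5-C4 rises to a double bond. C9-C5 and C2-C7 each drop to a single bond. The chlorine stays on C5, and the methoxy and methyl groups stay on C7.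

Here is what the forecaster reasoned from those structures. The forecaster reasoned that the methoxy group on C7 would push electron density onto C2. It reasoned that C2 would be the nucleophilic end of partner B and would pair with the electrophilic carbon C9 of partner A. The forecaster expected C9-C2 to be the most advanced bond at the transition state. The forecaster judged that O6-C7 would trail it and would be hardly started. It guessed a distance typical of an early carbon-carbon forming bond for C9-C2, and it guessed a much longer distance for O6-C7. The forecaster concluded that the transition state should lie early. It expected partner A to keep its conjugation there. The forecaster reasoned that the strong polarization of partner B and the activation of partner A would bring the barrier down. It guessed a figure for the barrier above the complex of the two partners.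

Geometry comes in now, starting at the carbon end. The optimised saddle point has C9-C2 measuring 1.93 Å at the transition state. The forecast of 2.18 Å for C9-C2 is 0.25 Å longer than the calculated value. Over at the oxygen end, the same structure has O6-C7 measuring 3.15 Å. The forecast of 2.72 Å for O6-C7 is 0.43 Å shorter than the calculated value. For scale, the computed ring has C9-C2 measuring 1.53 Å at the product end of the path and O6-C7 measuring 1.44 Å.

Next, bond orders. By bond order is meant the Wiberg bond order in the IAO basis, by charge the IAO charge, at B3LYP-D3(BJ)/def2-SVP. The two new contacts stand at C9-C2 with a bond order of 0.54 at the transition state and O6-C7 with a bond order of 0.06. Inside partner A the structure shows C5-C4 with a bond order of 1.25, C9-C5 with a bond order of 1.35 and C4-O6 with a bond order of 1.62. Inside partner B it shows C2-C7 with a bond order of 1.36.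

How far have the forming bonds come? C9-C2 has covered 52% of the way to its product bond order, and O6-C7 has covered 6% of the way to its product bond order. The two forming bonds have made 29% of their change in bond order on average. The blind forecast that the transition state would be early holds: this is an early transition state. As for the sequence, along the path C9-C2 changes before O6-C7. The path runs in two stages through a single transition state, with no minimum between them.

Charge moves between the partners as well. Partner A has taken up 0.36 e of charge at the transition state, and partner B has given up 0.36 e of charge at the transition state. O6 carries -0.39 e on O6 at the reactant end of the path and then -0.51 e on O6 at the transition state.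

The frontier orbitals of the separate partners are worth a line. Partner B has the HOMO of partner B at -6.0 eV at B3LYP-D3(BJ)/def2-SVP, and partner A has the LUMO of partner A at -2.4 eV at B3LYP-D3(BJ)/def2-SVP. The gap from the HOMO of partner A to the LUMO of partner B at B3LYP-D3(BJ)/def2-SVP, 8.4 eV, is larger than the gap from the HOMO of partner B to the LUMO of partner A at B3LYP-D3(BJ)/def2-SVP, 3.6 eV.

That leaves the energies. The level is ωB97M-V/def2-TZVP//B3LYP-D3(BJ)/def2-SVP in the gas phase, the energies are given in electronic energy and a barrier is counted from the complex of the two partners, unless something else is named. The path computed for this step runs through the endo saddle point. Endo and exo go by the alkene's methyl group here, and not by its ether group. The split into distortion and interaction names its own setting: the 13.1 kcal/mol of electronic energy to distort partner A, the 16.6 kcal/mol of electronic energy to distort partner B and the electronic interaction energy of -21.0 kcal/mol between them add up to the barrier of 8.7 kcal/mol in electronic energy above the separated molecules at B3LYP-D3(BJ)/def2-SVP in the gas phase. Over the whole path the calculation gives a -36.0 kcal/mol reaction energy at ωB97M-V/def2-TZVP//B3LYP-D3(BJ)/def2-SVP in the gas phase, in electronic energy, between the minima at the two ends of the path. The climb itself comes out as a 16.4 kcal/mol barrier at ωB97M-V/def2-TZVP//B3LYP-D3(BJ)/def2-SVP in the gas phase, in electronic energy, above the complex of the two partners. The blind forecast of 13.0 kcal/mol for the barrier in electronic energy above the complex of the two partners at ωB97M-V/def2-TZVP//B3LYP-D3(BJ)/def2-SVP in the gas phase lies 3.4 kcal/mol under the calculated value.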